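`CC[N+:6](=[CH2:2])[O-:1].N#C[C:8](C#N)=[CH2:5]>>CC[N:6]1[CH2:2][CH2:5][C:8](C#N)(C#N)[O:1]1`

`c1ccc([N+:6](=[CH2:2])[O-:1])cc1.N#C[C:8](C#N)=[CH2:5]>>N#C[C:8]1(C#N)[O:1][N:6](c2ccccc2)[CH2:2][CH2:5]1`

The pair shown is made of two reactions of a single class: from left to right as drawn, a 1,3-dipolar cycloaddition of a nitrone to an alkene each time.

One group separates the two reactions: the ethyl member carries an ethyl group on N6 of the nitrone, and the phenyl member carries a phenyl group on that same atom. On the left-hand side of each reaction stand two molecules. One is the nitrone, where C2 is a methylene end double-bonded to N6, and N6, formally positive, holds O1, formally negative. The other, the same molecule in both members, is an alkene: C5 is a methylene end double-bonded to C8, and C8 carries two cyano groups. On the right-hand side of each reaction stands one molecule, with a ring of five atoms running O1, N6, C2, C5, C8 and back to O1. Two new bonds close that ring: C2-C5 forms, joining the two methylene carbons, and O1-C8 forms, placing the oxygen on the carbon with the two cyano groups. Two double bonds are gone: C2-N6 drops to a single bond, and C5-C8 drops to a single bond. The formal charges on N6 and O1 are gone as well. On the left-hand side the changed group is attached directly to N6, an atom whose bonds change. On the right-hand side it stands on that same atom, now a ring member.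

A difference of 1.0 kcal/mol or less is too close to call; above that, the lower reaction energy is the more negative or less positive one; either member's reaction energy is a difference between the separate, relaxed molecules of the two sides: right-hand side less left-hand side; structures are not part of the comparison: reactants and products are the gas-phase ones in both media; the reaction energies compared are electronic ones, from the single level B3LYP-D3(BJ)/def2-SVP.

Taken in the gas phase, the reaction energy is -24.2 kcal/mol in the ethyl member's case and -28.1 kcal/mol in the phenyl member's: a difference of 3.9 kcal/mol, and the phenyl member lies lower.

The ethyl member's reaction energy in a conductor-like polarizable continuum model of toluene amounts to -22.0 kcal/mol, the phenyl member's to -26.0 kcal/mol: a difference of 4.0 kcal/mol, and the phenyl member lies lower.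

Subtracting the ethyl member's reaction energy from the phenyl member's gives the energy of a formal exchange: the phenyl member's reaction forwards, the ethyl member's backwards.

From the gas phase to the conductor-like model of toluene, +2.2 kcal/mol is the shift of the ethyl member's reaction energy and +2.1 kcal/mol that of the phenyl member's; the difference was -3.9 kcal/mol and becomes -4.0 kcal/mol: a change of 0.1 kcal/mol.

Within the class (286 counted pairs from 353 reactions), one reaction energy shifts by 2.1 kcal/mol and a pair's difference by 0.4 kcal/mol (median sizes); in eight pairs out of ten the difference changes by 0.7 kcal/mol at most; for the 195 pairs that can be ranked in the gas phase, the ranking in the conductor-like model of toluene is the same in 176, reversed in none and too close to call in 19; that count includes this pair.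

On a further pair from this class, the difference in the gas phase serves as the estimate in the conductor-like model of toluene, to within 0.7 kcal/mol eight times out of ten; in 176 of the 195 ranked pairs the lower member stays the same; single reaction energies are shifted at least twice as much, 2.1 kcal/mol against 0.4 kcal/mol in the median; what is measured is the change of medium, not the error of the continuum model.

Held against that rule, this pair's difference changes by 0.1 kcal/mol, within the rule's 0.7 kcal/mol; in the gas phase as in the conductor-like model of toluene, the lower reaction energy belongs to the phenyl member.

How often such an estimate holds was counted on some computed cases of the class; for further cases it may hold less often.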